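`[CH:7]#[CH:6].C1CC1[S:4][OH:1]`

Bonds to make: C7-H1 and C6-S4; bond to break: O1-H1; all three stand in `[CH:7]#[CH:6].C1CC1[S:4][OH:1]>>C1CC1[S@@:4]([CH:6]=[CH2:7])=[O:1]`. As drawn, from left to right, this step is a syn addition of a sulfenic acid to an alkyne over five centres, giving the vinyl sulfoxide. The alkyne is ethyne itself: C6 and C7 are joined by a triple bond, and each carries one hydrogen and no substituent. The sulfenic acid has a divalent sulfur, S4, bonded to O1 and to one carbon of a cyclopropyl group, a three-membered carbon ring; O1 carries H1 and nothing else. In the product C7 is a methylene end that includes H1, C6 bears S4 and its own hydrogen, and C7-C6 is drawn as a double bond. S4 now bears a vinyl group as well as the cyclopropyl group, holds O1 by a drawn double bond, and is a stereocentre. On geometries from B3LYP-D3(BJ)/def2-SVP throughout: electronic energies in the gas phase, with barriers from the separated molecules. At M06-2X/def2-TZVP this step's barrier is 14.6 kcal/mol, at ωB97M-V/def2-TZVP 14.3 kcal/mol: a move by -0.3 kcal/mol. Computed alike, 338 steps of its class show a median move of -0.6 kcal/mol; eight of ten are found in the span from -1.1 kcal/mol to -0.3 kcal/mol: this step lies at the upper edge of that span. On a next step computed alike the M06-2X/def2-TZVP barrier and the class's median together estimate the barrier that ωB97M-V/def2-TZVP would give, allowance 0.5 kcal/mol: eight of ten or more of the counted steps lay inside. With nothing added this step's barriers at M06-2X/def2-TZVP and at ωB97M-V/def2-TZVP lie 0.3 kcal/mol apart; the sum with the median is 14.0 kcal/mol, 0.3 kcal/mol the distance left: within the allowance. The 338 steps counted include this step.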